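How high is the pass that takes this small oxygen ring to an open chain? Let us put the step on the board: `Brc1ccc([C@@H:6]2[CH:1]=[CH:5][O:7]2)cc1>>Brc1ccc(/[CH:6]=[CH:1]/[CH:5]=[O:7])cc1`. The step drawn here, read from left to right, is a four-electron ring opening of a 2H-oxete.

On the left we have a four-membered ring holding one oxygen and three carbons. Going round the ring, we meet O7, C6, C1 and C5. C6 is the saturated ring carbon, and it carries one hydrogen and a para-bromophenyl group. C1 and C5 share the ring's double bond, and C5 is also joined to O7. Now we compare this with the right-hand side. O7-C6 breaks, and that is the only connection lost; nothing new is joined. O7-C5 rises to a double bond, C1-C6 rises to a double bond, and C5-C1 drops to a single bond. The aryl group stays on C6, which now belongs to a chain ending in an aldehyde.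

So we have four bonds to follow. How far has the breaking bond stretched at the saddle point, and where do the other three stand? And does O7 take up charge on the way there?

By bond order is meant the Wiberg bond order in the IAO basis, by charge the IAO charge, at B3LYP-D3(BJ)/def2-SVP. We take the breaking bond to begin with: the ring has an O7-C6 distance of 1.48 Å at the reactant end of the path, and the optimised saddle point has an O7-C6 distance of 1.97 Å at the transition state, along with a bond order of 0.50 for O7-C6. O7-C6 has covered 48% of the way to its product bond order. The same structure carries a bond order of 1.35 for O7-C5, a bond order of 1.17 for C1-C6 and a bond order of 1.56 for C5-C1.

Now the charge at the oxygen: the calculation has a charge of -0.37 e on O7 at the reactant end of the path and a charge of -0.43 e on O7 at the transition state. Its partner in the breaking bond shows a charge of 0.11 e on C6 at the reactant end of the path and a charge of 0.08 e on C6 at the transition state.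

Where does that leave the structure between the two ends? The transition state is central, and the path has a single stage.

Now for the height of the pass. What follows is free energy (harmonic, 1 M) at PBE0-D3(BJ)/def2-TZVP on geometries from B3LYP-D3(BJ)/def2-SVP in the gas phase wherever nothing else is named, with each barrier counted from the minimum at the reactant end of the path. For this ring opening the calculation gives a barrier of 18.2 kcal/mol in free energy (harmonic, 1 M) above the minimum at the reactant end of the path at PBE0-D3(BJ)/def2-TZVP//B3LYP-D3(BJ)/def2-SVP in the gas phase.

And where does the step end? The open chain comes with a reaction energy in free energy (harmonic, 1 M) between the minima at the two ends of the path at PBE0-D3(BJ)/def2-TZVP//B3LYP-D3(BJ)/def2-SVP in the gas phase that comes to -28.1 kcal/mol.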